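`C[N+:1]([C-:5](CC#N)[CH:3]=[CH2:4])=[CH2:2]>>C[N:1]1[C:5](CC#N)=[CH:3][CH2:4][CH2:2]1`

`C[N+:1]([C-:5](c1ccccc1F)[CH:3]=[CH2:4])=[CH2:2]>>C[N:1]1[C:5](c2ccccc2F)=[CH:3][CH2:4][CH2:2]1`

Taken from left to right as drawn, the one reaction is a 1,5-electrocyclisation of a C-vinyl azomethine ylide and so is the other.

The single change between the two structures is the group on C5: a methylene carbon bearing a cyano group in the cyanomethyl member, a benzene ring with fluorine on the carbon next to the point of attachment in the 2-fluorophenyl member. On the left-hand side each member is an open chain. N1 carries a methyl group and a positive formal charge and is double-bonded to the methylene carbon C2; C5, bonded to N1, carries a negative formal charge and the vinyl unit of C3 and C4. On the right-hand side each member is a neutral five-membered ring containing one nitrogen. Its atoms run N1, C2, C4, C3, C5, and back to N1. The right-hand side has C2-C4 as a new bond, which closes that ring. N1-C2 drops to a single bond, C3-C4 drops to a single bond, and C5-C3 rises to a double bond. The formal charges on N1 and C5 are gone. The changed group stands on C5 on both sides, and C5 is an atom whose bonds change. The two ends of the new bond, C2 and C4, each stand one atom away from C5, across N1 and C3 respectively.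

Neither the kind of energy nor the medium changes: each number is an electronic reaction energy in the gas phase; either member's reaction energy is a difference between the reactant and the product, each at its lowest located minimum: right-hand side less left-hand side; a difference of 1.0 kcal/mol or less is too close to call; above that, the lower reaction energy is the more negative or less positive one; reactants and products keep the structures optimised at B3LYP-D3(BJ)/def2-SVP, at whichever level their energy is computed.

The cyanomethyl member's reaction energy at B3LYP/def2-SVP amounts to -39.7 kcal/mol, the 2-fluorophenyl member's to -37.4 kcal/mol: a difference of 2.3 kcal/mol, and the cyanomethyl member lies lower.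

For the reaction energy at B3LYP-D3(BJ)/def2-SVP the calculation returns -39.7 kcal/mol for the cyanomethyl member and -36.6 kcal/mol for the 2-fluorophenyl member; the difference comes to 3.1 kcal/mol, and the lower value belongs to the cyanomethyl member.

Subtracting the cyanomethyl member's reaction energy from the 2-fluorophenyl member's gives the energy of a formal exchange: the 2-fluorophenyl member's reaction forwards, the cyanomethyl member's backwards.

The shifts from B3LYP/def2-SVP to B3LYP-D3(BJ)/def2-SVP are 0.0 kcal/mol (the cyanomethyl member) and +0.8 kcal/mol (the 2-fluorophenyl member): the difference goes from +2.3 kcal/mol to +3.1 kcal/mol, a change of 0.8 kcal/mol.

The count for this class covers 122 pairs built from 78 reactions: signs aside, the median is 0.6 kcal/mol for a reaction energy's shift and 0.2 kcal/mol for a difference's change, and 0.7 kcal/mol bounds the change in eight pairs out of ten; for the 107 pairs that can be ranked at B3LYP/def2-SVP, the ranking at B3LYP-D3(BJ)/def2-SVP is the same in 105, reversed in none and too close to call in 2; that count includes this pair.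

For a pair of the class that was not counted, the difference at B3LYP-D3(BJ)/def2-SVP can be put equal to the one at B3LYP/def2-SVP, a rule that is off by 0.7 kcal/mol or less eight times out of ten; of the 107 ranked pairs the ranking survives in 105; one reaction energy alone shifts by 0.6 kcal/mol in the median, at least double the 0.2 kcal/mol of a difference; agreement between the two settings is counted; the accuracy of either level is a separate matter.

Carried over unchanged, this pair's difference would be off by 0.8 kcal/mol, outside the 0.7 kcal/mol allowed; the cyanomethyl member stays the lower member, at B3LYP/def2-SVP and at B3LYP-D3(BJ)/def2-SVP.

How often such an estimate holds was counted on some computed cases of the class; for further cases it may hold less often.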